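The bonds that have to be made and broken are read from the labelled atoms of `C[C:6](=O)[C@H:7](C)/[N:2]=[CH:1]\N>>C[C:6](=O)[C@@H:1](N)/[N:2]=[CH:7]\C`: C6-C1 forms and C7-C6 breaks. A class means here the same pattern of bonds that form, break or change their order, between the same elements; its members are steps of two public data sets, computed anew. The reactant is an open-chain ketone. C6 is its carbonyl carbon, and it bears a methyl group and the carbonyl oxygen. C7 is the carbon bonded to C6, and it carries one hydrogen, a second methyl group and N2. It is the stereocentre of the reactant as drawn. N2 stands in a double bond to C1, and C1 carries one hydrogen and an amino group. Read from N2 onward, the chain is a formamidine unit with its substituent on N2.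

The group that changes its partner is the acetyl group, made up of C6, its methyl group and its oxygen. It is bonded to C7 in the reactant and to C1 in the product, and N2 lies between these two carbons. C7-N2 rises to a double bond and C1-N2 drops to a single bond. The carbonyl group stays intact as drawn, and the amino group stays on C1. No hydrogen changes its place, and neither structure carries a formal charge. Reactant and product are isomers.

In the product, C1 bears the acetyl group, the amino group, one hydrogen and N2, and it is the stereocentre as drawn. C7 now bears one hydrogen and its methyl group, and its double bond to N2 is new. At the saddle point the reacting atoms C6, C7, N2 and C1 form a ring of four atoms.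

Gas phase, electronic energies, barriers from the minimum at the reactant end of the path; the geometries come from B3LYP-D3(BJ)/def2-SVP. This step's barrier reads 73.8 kcal/mol at B3LYP/def2-SVP and 73.2 kcal/mol at B3LYP-D3(BJ)/def2-SVP, a move by -0.6 kcal/mol. Over 135 steps of the class, computed alike, that change has a median of -0.6 kcal/mol; its middle eight tenths run from -1.4 kcal/mol to +0.3 kcal/mol: this step lies inside that span. In eight of ten or more of these steps the class's median, added to the barrier at B3LYP/def2-SVP, gave the barrier at B3LYP-D3(BJ)/def2-SVP to within 0.9 kcal/mol: on a next step of the class computed alike allow for that much. On this step itself 73.8 kcal/mol with the median added gives 73.2 kcal/mol, 0.0 kcal/mol from the 73.2 kcal/mol at B3LYP-D3(BJ)/def2-SVP: within that allowance; taken as it is, the barrier at B3LYP/def2-SVP misses that at B3LYP-D3(BJ)/def2-SVP by 0.6 kcal/mol; this step is one of the 135 steps counted.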